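The bonds to be made and broken carry their atom labels in the reaction as drawn: `CS[C:2](C)=[CH2:3].C[C:5](=[O:7])[O:10][OH:1]>>CS[C@:2]1(C)[CH2:3][O:1]1.C[C:5]([OH:7])=[O:10]`. As drawn, from left to right, this step is an epoxidation of an alkene by a peracid (the Prilezhaev reaction).

Three bonds form: C3-O1, C2-O1 and H1-O7. Two bonds break: O1-H1 and O1-O10. Three others change their order as drawn: C3-C2 drops to a single bond, C5-O7 drops to a single bond, and O10-C5 rises to a double bond.

The alkene partner is `CS[C:2](C)=[CH2:3]`, a vinyl sulfide. C2 and C3 are the two carbons of its double bond. C2 bears a methyl group and a methylthio group, and the sulfur of that group is bonded directly to C2. C3 is a methylene end, with two hydrogens and no other group. Of the two alkene carbons, then, C2 carries two groups other than hydrogen and C3 carries none.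

The other partner is `C[C:5](=[O:7])[O:10][OH:1]`, peracetic acid. Its chain runs from C5 through O10 to O1, and O1 carries H1. C5 bears a methyl group, a double bond to O7 and a single bond to O10.

O1 is the atom that passes from the peracid to the alkene, and it ends up bonded to both C2 and C3. The first product, `CS[C@:2]1(C)[CH2:3][O:1]1`, is an epoxide, a three-membered ring of C2, C3 and O1. The methyl and methylthio groups remain on C2, which is drawn as a stereocentre, and C3 keeps its two hydrogens.

H1 stays with the peracid fragment, moving from O1 to O7. The second product, `C[C:5]([OH:7])=[O:10]`, is acetic acid, with the methyl group still on C5. The two oxygens on C5 have exchanged their roles: O7, the carbonyl oxygen of the peracid, is now the hydroxyl oxygen, and O10, once part of the peroxide chain, is now the carbonyl oxygen.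

All of these changes belong to one step as drawn, leading from the two partners to the two products.

A bond's progress is the share made of its change in Wiberg bond order from end to end of the path; the energies, electronic, in the gas phase, at B3LYP-D3(BJ)/def2-SVP, count from the complex of the two partners. This step's barrier is 17.4 kcal/mol and its reaction energy -50.3 kcal/mol. The saddle point has C3-O1 at 2.00 Å (bond order 0.35), C2-O1 at 2.46 Å (bond order 0.11), H1-O7 at 1.70 Å (bond order 0.12), O1-H1 at 0.99 Å (bond order 0.75) and O1-O10 at 1.82 Å (bond order 0.52). On the mean the several forming and breaking bonds have come 22% of their way at the saddle point; the 120 steps of its class computed alike show a median of 28%, eight of ten between 23% and 32%: this step lies at the lower edge of that span, within a point of its end. These steps split at their median reaction energy, -52.6 kcal/mol: the more downhill half has its saddle points at a median of 27%, the other half at 29%: in this class the bonds have come less far at the saddle points of the more downhill steps; this step is of the less downhill half. Three classes, computed alike and ordered by their median reaction energies, each with that median and, behind it, the median of how far the bonds have come at its saddle points: this step's own class, 120 steps: -52.6 kcal/mol, 28%; 54 steps of the kind a ring closure of an alpha-diazoimine to a 1,2,3-triazole: -22.4 kcal/mol, 20%; 509 steps of the kind a Cope rearrangement: -2.0 kcal/mol, 49%. Eight of ten or more of the steps of this step's class keep within 5 points of its median; allow for as much on a next step of the class; less far the more downhill that next step is.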